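`C[C:2](=[CH2:6])[C:4](Cl)=[CH2:7].[CH2:3]=[O:5]>>C[C:2]1=[C:4](Cl)[CH2:7][O:5][CH2:3][CH2:6]1`

`CO[C:4]([C:2](C)=[CH2:6])=[CH2:7].[CH2:3]=[O:5]>>CO[C:4]1=[C:2](C)[CH2:6][CH2:3][O:5][CH2:7]1`

The two reactions drawn here belong to one class: read from left to right, each is a hetero-Diels-Alder reaction of a diene with a heterodienophile.

Both reactions share formaldehyde as the partner and one diene skeleton: a four-carbon chain running C6, C2, C4, C7, with double bonds at C6-C2 and C4-C7 and a methyl group on C2. In each reaction two bonds form: C6-C3 joins one diene end to the carbon of formaldehyde, and C7-O5 joins the other diene end to its oxygen. No bond breaks as drawn. C6-C2, C4-C7 and C3-O5 each drops to a single bond, and C2-C4 rises to a double bond. The one changed group stands on C4: a chlorine atom in the chloro member, a methoxy group bound through its oxygen in the methoxy member. C4 itself takes on no bond to formaldehyde; it is the neighbour of C7, the diene end that bonds O5. Each product is a six-membered ring of C2, C4, C7, O5, C3 and C6, with its double bond at C2-C4, the methyl group on C2 and the changed group on C4.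

Each structure is the one optimised at B3LYP-D3(BJ)/def2-SVP, whatever the level of its energy; a gap is called only where it is larger than 1.0 kcal/mol; the zero of both barriers is the separated molecules; the barriers are told in electronic energy, in the gas phase. At M06-2X/def2-TZVP, the chloro member has a barrier of 22.3 kcal/mol and the methoxy member one of 25.7 kcal/mol; the chloro member's is the lower by 3.4 kcal/mol. For the chloro member the barrier at ωB97M-V/def2-TZVP is 22.3 kcal/mol, for the methoxy member it is 25.5 kcal/mol, a gap of 3.2 kcal/mol with the chloro member as the lower. From M06-2X/def2-TZVP to ωB97M-V/def2-TZVP the chloro member's barrier moves by 0.0 kcal/mol and the methoxy member's by -0.2 kcal/mol; the gap, the methoxy member's barrier less the chloro member's, goes from +3.4 kcal/mol to +3.2 kcal/mol: a move of 0.2 kcal/mol. With 527 pairs of 530 reactions of this class counted, 0.5 kcal/mol is the median size of a barrier's move and 0.2 kcal/mol that of a gap's; eight of ten gaps move by 0.4 kcal/mol or less; 379 of the pairs have a gap that is called at M06-2X/def2-TZVP: at ωB97M-V/def2-TZVP the order is kept in 361 of these, turned round in none and too close to call in 18; this pair is one of those counted. As for a further pair of this class, what the gap is at M06-2X/def2-TZVP serves as the estimate at ωB97M-V/def2-TZVP, and 0.4 kcal/mol is what eight of ten keep within; against a gap's 0.2 kcal/mol, a barrier's own median move is 0.5 kcal/mol: twice as much or more; none of these numbers says how accurate either level is. With 0.2 kcal/mol, the move of this pair's gap lies within the 0.4 kcal/mol that eight of ten keep; the pair's order holds: the chloro member has the lower barrier at M06-2X/def2-TZVP and at ωB97M-V/def2-TZVP.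

How often such an estimate holds was counted on some computed cases of the class; for further cases it may hold less often.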